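`C[C:7]#[N+:9][O-:4].CN(C)[C:3]#[N:1]`

Two bonds to make, C7-N1 and O4-C3, and none to break outright, in this reaction: `C[C:7]#[N+:9][O-:4].CN(C)[C:3]#[N:1]>>CN(C)[c:3]1[o:4][n:9][c:7](C)[n:1]1`. As drawn, from left to right, this step is a 1,3-dipolar cycloaddition of a nitrile oxide to a nitrile.

The left partner is the nitrile oxide `C[C:7]#[N+:9][O-:4]`, and its reacting atoms are the chain C7, N9, O4. C7 carries a methyl group and is triple-bonded to N9. N9 carries the formal plus charge. O4, singly bonded to N9, carries the formal minus charge and has no other neighbour. The other partner is the nitrile `CN(C)[C:3]#[N:1]`, with its triple bond between C3 and N1. C3 carries a dimethylamino group, attached through the amine nitrogen, and N1 is a terminal atom bonded to C3 alone.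

Now the pairing of the ends, which is worth keeping straight. C7-N1 forms between the carbon end of the nitrile oxide and the nitrogen of the nitrile. O4-C3 forms between the oxygen end of the nitrile oxide and the carbon of the nitrile. Both triple bonds are given up: with the product drawn in alternating bonds, C7-N9 drops to a double bond and N1-C3 drops to a double bond. N9 and O4 stay bonded to each other. The methyl group on C7 and the dimethylamino group on C3 take no part in any bond change as drawn.

The product `C[c:7]1[n:9][o:4][c:3](N(C)C)[n:1]1` is neutral and holds a new five-membered ring of C3, O4, N9, C7 and N1, three of these atoms from the nitrile oxide and two from the nitrile, with the methyl group on C7 and the dimethylamino group on C3 as its substituents.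

B3LYP-D3(BJ)/def2-SVP, gas phase, for energies, geometries and harmonic frequencies alike; in this class two molecules meet at the saddle point, and both barriers count from the separated molecules. Added here is the change in zero-point energy, the energy that a molecule's vibrations keep even at absolute zero. In electronic energy 9.8 kcal/mol, with zero-point energy 10.7 kcal/mol: this reaction's correction comes to +0.9 kcal/mol. Four in five of 56 counted reactions of the class show a correction from +0.4 kcal/mol to +1.2 kcal/mol, median +0.7 kcal/mol. A margin of 0.5 kcal/mol around the electronic barrier plus 0.7 kcal/mol took in at least four in five of these reactions: keep it for a further reaction. Here: 10.5 kcal/mol by the sum, 10.7 kcal/mol by the calculation: 0.2 kcal/mol apart, inside the margin.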